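`C/[N:9]=[C:6](\N)[O:1][C:4](=O)O`

Four atoms make up the ring in which the bonds change at the saddle point: O1, C4, N9 and C6. What do the drawn structures say about them? The reactant is `C/[N:9]=[C:6](\N)[O:1][C:4](=O)O`. In it, the carboxyl carbon C4 hangs on O1, O1 is bound to C6, and C6 is doubly bound to N9, the nitrogen that bears the methyl group. The product is `C[N:9]([C:4](=O)O)[C:6](N)=[O:1]`. There the carboxyl group sits on N9. So the C4-N9 bond forms and the C4-O1 bond breaks, in the same step. C6-O1 rises to a double bond, and C6-N9 drops to a single bond. The carboxyl group thus moves from oxygen to nitrogen across C6.

What has to be known before any height is quoted? A barrier is always a barrier at some level, counted from some starting point. Here energies are given in electronic energy at B3LYP-D3(BJ)/def2-SVP in the gas phase, unless something else is named, and a barrier is counted from the minimum at the reactant end of the path. The saddle point and the minima on both sides were optimised at B3LYP-D3(BJ)/def2-SVP; every other level is a single point on those geometries.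

How high is the climb for this four-membered ring, and how does the number respond when the functional or the basis set is exchanged? The calculation gives the answer as a set of three values: with the saddle point and the minima on both sides kept as optimised at B3LYP-D3(BJ)/def2-SVP, the barrier in electronic energy above the minimum at the reactant end of the path in the gas phase comes to 19.4 kcal/mol at B3LYP/def2-SVP, 20.1 kcal/mol at ωB97M-V/def2-TZVP and 19.5 kcal/mol at B3LYP-D3(BJ)/def2-SVP.

What does the step release? The geometry's own level gives a reaction energy of -24.3 kcal/mol in electronic energy between the minima at the two ends of the path at B3LYP-D3(BJ)/def2-SVP in the gas phase. Dropping the dispersion term gives a reaction energy of -23.3 kcal/mol in electronic energy between the minima at the two ends of the path at B3LYP/def2-SVP//B3LYP-D3(BJ)/def2-SVP in the gas phase. The third level gives a reaction energy of -22.2 kcal/mol in electronic energy between the minima at the two ends of the path at ωB97M-V/def2-TZVP//B3LYP-D3(BJ)/def2-SVP in the gas phase.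

Now the shifts of the barrier against the geometry's own level. What does the dispersion term alone do? By the calculation, at B3LYP-D3(BJ)/def2-SVP, in electronic energy, the D3(BJ) dispersion term moves the barrier, counted from the minimum at the reactant end of the path, by 0.1 kcal/mol, which counts as about the same. And what does the change of both functional and basis set do? By the calculation, going from B3LYP-D3(BJ)/def2-SVP to ωB97M-V/def2-TZVP//B3LYP-D3(BJ)/def2-SVP, in electronic energy in the gas phase, moves the barrier, counted from the minimum at the reactant end of the path, by 0.6 kcal/mol, which counts as about the same.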